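Let us put the step on the board: `Clc1ccc([N:8]=[N+:9]=[N-:4])cc1.CC(=O)[C:3](C)=[CH2:6]>>CC(=O)[C@:3]1(C)[N:8](c2ccc(Cl)cc2)[N:9]=[N:4][CH2:6]1`.

Start with what sits on the reacting atoms. N8 carries the chlorophenyl ring and is bonded to N9, which bears the formal plus charge. N4, at the end of the chain, bears the formal minus charge and has nothing else on it. On the alkene, C3 carries a methyl group and an acetyl group, while C6 is a methylene end. Reading across to the product, we see that two bonds form, N8-C3 and N4-C6. C3-C6 drops to a single bond, and so does N8-N9. The step drawn here, read from left to right, is a 1,3-dipolar cycloaddition of an azide to an alkene.

We have the saddle point and the minima on both sides optimised at B3LYP-D3(BJ)/def2-SVP in the gas phase, and every other level we write up is a single point on those structures. At that saddle point the reacting atoms form a ring of five atoms, and the shape is s-trans: the non-reacting carbonyl group on C3 has its oxygen on the side of its bond to C3 away from the double bond C3-C6.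

That leaves three things open on our board. How high is the barrier at each level? What reaction energy does each level give? And how far does each barrier stand from the one at the level of the geometry?

For everything that comes next, unless the sentence names something else, read every energy as electronic energy at B3LYP-D3(BJ)/def2-SVP in the gas phase and every barrier as measured from the separated molecules. Where the structures were optimised, the calculation gives a barrier of 9.5 kcal/mol at B3LYP-D3(BJ)/def2-SVP in the gas phase, in electronic energy, above the separated molecules. Now the single points, which we take in turn. We write up a barrier of 15.1 kcal/mol at M06-2X/6-311+G(d,p)//B3LYP-D3(BJ)/def2-SVP in the gas phase, in electronic energy, above the separated molecules. Next to it on the board goes a barrier of 16.3 kcal/mol at ωB97M-V/def2-TZVP//B3LYP-D3(BJ)/def2-SVP in the gas phase, in electronic energy, above the separated molecules. The third single point brings a barrier of 18.1 kcal/mol at ωB97X-D/def2-TZVP//B3LYP-D3(BJ)/def2-SVP in the gas phase, in electronic energy, above the separated molecules.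

Now the other end of the path, the product set against the two reactants. The level of the optimisation has a reaction energy of -26.1 kcal/mol at B3LYP-D3(BJ)/def2-SVP in the gas phase, in electronic energy, between the separate, relaxed molecules of the two sides. The first single point on the minima yields a reaction energy of -30.1 kcal/mol at M06-2X/6-311+G(d,p)//B3LYP-D3(BJ)/def2-SVP in the gas phase, in electronic energy, between the separate, relaxed molecules of the two sides. The second one has a reaction energy of -29.2 kcal/mol at ωB97M-V/def2-TZVP//B3LYP-D3(BJ)/def2-SVP in the gas phase, in electronic energy, between the separate, relaxed molecules of the two sides. For the third we write a reaction energy of -26.5 kcal/mol at ωB97X-D/def2-TZVP//B3LYP-D3(BJ)/def2-SVP in the gas phase, in electronic energy, between the separate, relaxed molecules of the two sides.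

Back to the barrier, and to our last question, with the single points in the same order as before. With B3LYP-D3(BJ)/def2-SVP as the reference, M06-2X/6-311+G(d,p)//B3LYP-D3(BJ)/def2-SVP gives a barrier, counted from the separated molecules, that is 5.6 kcal/mol higher, in electronic energy in the gas phase. Next, with B3LYP-D3(BJ)/def2-SVP as the reference, ωB97M-V/def2-TZVP//B3LYP-D3(BJ)/def2-SVP gives a barrier, counted from the separated molecules, that is 6.8 kcal/mol higher, in electronic energy in the gas phase. Finally, with B3LYP-D3(BJ)/def2-SVP as the reference, ωB97X-D/def2-TZVP//B3LYP-D3(BJ)/def2-SVP gives a barrier, counted from the separated molecules, that is 8.6 kcal/mol higher, in electronic energy in the gas phase.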